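In `CC(C)c1c[cH:5][cH:6][cH:9][c:11]1[O:2][CH2:4][CH:8]=[CH2:3]>>CC(C)C1=C[CH:5]=[CH:6][C@@H:9]([CH2:3][CH:8]=[CH2:4])[C:11]1=[O:2]`, one bond has to be made, C9-C3, and one has to be broken, O2-C4. As drawn, from left to right, this step is a Claisen-type [3,3]-sigmatropic rearrangement of an allyl vinyl or allyl aryl ether, sulfide or amine. The labels show how the atoms are linked: O2 joins the ring carbon C11 to the allyl chain C4, C8, C3, and C9 is the ring carbon beside C11 that carries hydrogen. The isopropyl group stands on the other ring carbon beside C11. The chain is attached through C4 in the reactant and through C3 in the product. C4-C8 rises to a double bond and C8-C3 drops to a single bond. In the ring, C11-O2 rises to a double bond, C9-C11 and C9-C6 each drop to a single bond, and C6-C5 rises to a double bond. At the saddle point, O2, C4, C8, C3, C9 and C11 form a ring of six atoms in a chair, and C9-C6 lies outside it.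

How high is that saddle point? In which kind of energy is its height given, and from which minimum does the count start? As to the energies, what follows is electronic energy at ωB97M-V/def2-TZVP on geometries from B3LYP-D3(BJ)/def2-SVP in the gas phase, with each barrier counted from the reactant at its lowest located minimum, wherever nothing else is named. On that footing the step has a barrier of 38.8 kcal/mol at ωB97M-V/def2-TZVP//B3LYP-D3(BJ)/def2-SVP in the gas phase, in electronic energy, above the reactant at its lowest located minimum.

Zero-point energy enters next, giving a barrier of 37.3 kcal/mol at ωB97M-V/def2-TZVP//B3LYP-D3(BJ)/def2-SVP in the gas phase, in electronic energy with zero-point energy, above the reactant at its lowest located minimum. The barrier, counted from the reactant at its lowest located minimum, falls by 1.5 kcal/mol when electronic energy with zero-point energy takes the place of electronic energy at B3LYP-D3(BJ)/def2-SVP in the gas phase. Enthalpy comes next, with a barrier of 37.0 kcal/mol at ωB97M-V/def2-TZVP//B3LYP-D3(BJ)/def2-SVP in the gas phase, in enthalpy, above the reactant at its lowest located minimum. The enthalpy of activation is the enthalpy of the transition state minus that of the reactant, each made up of electronic energy, zero-point energy, thermal energy and the pressure-volume term. The barrier, counted from the reactant at its lowest located minimum, falls by 1.8 kcal/mol when enthalpy takes the place of electronic energy at B3LYP-D3(BJ)/def2-SVP in the gas phase. Free energy then brings a barrier of 38.4 kcal/mol at ωB97M-V/def2-TZVP//B3LYP-D3(BJ)/def2-SVP in the gas phase, in free energy (harmonic, 1 atm), above the reactant at its lowest located minimum. The other standard state gives a barrier of 38.4 kcal/mol at ωB97M-V/def2-TZVP//B3LYP-D3(BJ)/def2-SVP in the gas phase, in free energy (harmonic, 1 M), above the reactant at its lowest located minimum. A separate treatment of the low modes gives a barrier of 38.0 kcal/mol at ωB97M-V/def2-TZVP//B3LYP-D3(BJ)/def2-SVP in the gas phase, in free energy (low modes after Grimme, 1 atm), above the reactant at its lowest located minimum. With the standard state changed once more, the calculation has a barrier of 38.0 kcal/mol at ωB97M-V/def2-TZVP//B3LYP-D3(BJ)/def2-SVP in the gas phase, in free energy (low modes after Grimme, 1 M), above the reactant at its lowest located minimum. The barrier, counted from the reactant at its lowest located minimum, moves by 0.8 kcal/mol when free energy (low modes after Grimme, 1 atm) takes the place of electronic energy at B3LYP-D3(BJ)/def2-SVP in the gas phase: the two values count as about the same.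

From where is the barrier counted? Every barrier so far starts from the reactant at its lowest located minimum. The minimum at the reactant end of the path is a starting point of its own, and from it the step has a barrier of 36.6 kcal/mol at ωB97M-V/def2-TZVP//B3LYP-D3(BJ)/def2-SVP in the gas phase, in electronic energy, above the minimum at the reactant end of the path.

Where does the step lead? The step has a reaction energy of 7.0 kcal/mol at ωB97M-V/def2-TZVP//B3LYP-D3(BJ)/def2-SVP in the gas phase, in electronic energy, between the minima at the two ends of the path. The calculation finds a reaction energy of 7.7 kcal/mol at B3LYP-D3(BJ)/def2-SVP in the gas phase, in electronic energy, between the minima at the two ends of the path.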